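Which bonds between the labelled atoms are made and broken in `COC=[C:1]=[O:4].CC(C)[C:2](C)=[C:5]=O>>CO/C=[C:1]1\[O:4][C:5](=O)[C@:2]1(C)C(C)C`, and how high is the barrier of this step? As drawn, from left to right, this step is a [2+2] cycloaddition of two ketenes to a 4-alkylidene beta-lactone (the diketene type).

Two bonds have to be made: C2-C1 and C5-O4. Nothing breaks outright, but two double bonds of the reactants are given up: C2-C5 drops to a single bond, and C1-O4 drops to a single bond. The ketene `COC=[C:1]=[O:4]` supplies C1 and O4. Its central carbon is C1, doubly bonded to O4 and to a carbon that bears a hydrogen and a methoxy group. The ketene `C[C:2](=[C:5]=O)C(C)C` supplies C2 and C5. Its central carbon is C5, doubly bonded to C2 and to an oxygen that carries no label. Its terminal carbon is C2, which bears a methyl group and an isopropyl group and has no hydrogen. The two partners therefore react through different bonds: the carbon-oxygen double bond C1-O4 of the methoxy ketene and the carbon-carbon double bond C2-C5 of the other ketene. The remaining double bond of each ketene stays in place. The product `CO/C=[C:1]1\[O:4][C:5](=O)[C@:2]1(C)C(C)C` contains a new ring of four atoms: C1, O4, C5 and C2. In this ring, O4 is the link between C1 and C5. C1 bears a double bond to the methoxy-bearing carbon outside the ring, C5 is a carbonyl carbon, and C2 is a quaternary stereocentre that bears the methyl and isopropyl groups.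

Gas phase, electronic energies, barriers from the separated molecules; the geometries come from B3LYP-D3(BJ)/def2-SVP. At B3LYP/def2-SVP this step's barrier is 16.1 kcal/mol, at B3LYP-D3(BJ)/def2-SVP 7.9 kcal/mol: a move by -8.2 kcal/mol. In its class, 266 steps computed alike, the same change comes to -6.1 kcal/mol in the median and to between -7.6 kcal/mol and -4.8 kcal/mol in eight of ten: this step lies under the lower end of that span. What to allow for on a next step of this class computed alike: 1.5 kcal/mol around the barrier at B3LYP/def2-SVP with the class's median added, as in eight of ten or more of these steps. For this step the sum did not come within the allowance: 10.0 kcal/mol, 2.1 kcal/mol from its barrier at B3LYP-D3(BJ)/def2-SVP.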